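Notes to self on the hydrogen shift in `[CH2:2]=[CH:8]/[CH:3]=[CH:1]\[CH2:7][N+](=O)[O-]`. The forecaster's first thought on seeing the structures: this should be a hydrogen migrating within one molecule, from one end of a five-carbon chain to the other. What the drawing itself says is plain enough. H7 sits on C7, the carbon that bears the nitro group. The H7-C7 bond breaks and the H7-C2 bond forms at the terminal methylene carbon. C7-C1 rises to a double bond and C1-C3 drops to a single bond. C3-C8 rises to a double bond and C8-C2 drops to a single bond. The product is `C/C=C\C=C\[N+](=O)[O-]`, with the nitro group now on a double-bonded carbon.

Now the reasoning toward the guesses. The forecaster reasoned that the nitro group would make the hydrogen on C7 acidic, so that its bond to carbon should be easy to loosen. It reasoned further that the nitro group would gain conjugation with the new diene in the product, so the reaction should release energy. A group of this kind at the departure end was thought to bring the barrier down by polarizing the migrating hydrogen. Against that, the forecaster thought that the methylene end would offer no electronic help. It also reasoned that the hydrogen would have to bridge two distant carbons and that the chain would give up torsional freedom. On balance the barrier was expected to lie somewhat under that of the chain without a nitro group. For the look of the saddle point, the forecaster argued that a more stable product and a weaker bond at C7 should place it early. The breaking bond was expected to be the less stretched of the two, and the forming bond was expected to be the longer one.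

On to the computed geometry. At the start the optimised structure has an H7-C7 distance of 1.10 Å at the reactant end of the path. The forming bond comes next: the saddle point shows an H7-C2 distance of 1.43 Å at the transition state. For this length, the forecast of 1.50 Å for H7-C2 came out 0.07 Å too long, which counts as a hit. The breaking bond is found with an H7-C7 distance of 1.42 Å. The forecast of 1.38 Å for H7-C7 came out 0.04 Å too short, which counts as a hit.

The vibration along the path has a single imaginary frequency of 1602i cm-1, and of the stretching of the two forming and breaking bonds in the imaginary mode, H7-C2 makes up 50%.

How far have the two bonds to hydrogen come? A convention to keep in mind: the charges are IAO charges and the bond orders are of Wiberg's kind, in the IAO basis, at B3LYP-D3(BJ)/def2-SVP. In these terms H7-C2 has made 47% of its change in bond order at the transition state, and H7-C7 has made 51% of its change in bond order. The carbon chain at the same point carries a C7-C1 bond order of 1.31, a C1-C3 bond order of 1.50 and a C3-C8 bond order of 1.42. The calculation also reports a synchronicity of 0.96 at the transition state. As to where the saddle point lies, the blind forecast that the transition state would be early does not hold: the transition state is central.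

Energies, with their convention: barriers are counted from the reactant at its lowest located minimum; unless something else is named they are given in free energy (harmonic, 1 M), in the gas phase, at ωB97M-V/def2-TZVP//B3LYP-D3(BJ)/def2-SVP. Across the step the calculation gives a reaction energy of -3.0 kcal/mol in free energy (harmonic, 1 M) between the separate, relaxed molecules of the two sides at ωB97M-V/def2-TZVP//B3LYP-D3(BJ)/def2-SVP in the gas phase. The climb itself comes out as a barrier in free energy (harmonic, 1 M) above the reactant at its lowest located minimum at ωB97M-V/def2-TZVP//B3LYP-D3(BJ)/def2-SVP in the gas phase that comes to 34.1 kcal/mol. Set against this number, the blind forecast of 30.0 kcal/mol for the barrier in free energy (harmonic, 1 M) above the reactant at its lowest located minimum at ωB97M-V/def2-TZVP//B3LYP-D3(BJ)/def2-SVP in the gas phase came out 4.1 kcal/mol too low.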